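At the reactant end of the path every bond stands as drawn on the left of this scheme: `C[N-:8][N+:5]#[C:7]c1cc(F)cc(F)c1.COC(=O)[C:4]#[N:3]>>COC(=O)[c:4]1[n:8](C)[n:5][c:7](-c2cc(F)cc(F)c2)[n:3]1`.

In the first molecule, N8 bears a methyl group and the formal negative charge. It is bonded to N5, which bears the formal positive charge. N5 is triply bonded to C7, and C7 carries a phenyl ring with two fluorine atoms. In the second molecule, C4 bears the methyl ester group and is triply bonded to N3.

As drawn, from left to right, this step is a 1,3-dipolar cycloaddition of a nitrile imine to a cyano group.

Two bonds form, C7-N3 and N8-C4, and each links an atom of the first molecule to an atom of the second. They close a ring of five atoms: N8, N5, C7, N3 and C4. In that ring N5 stands between N8 and C7, and N3 stands between C7 and C4. N8-C4 is a new bond, so the methyl group and the ester group end up on neighbouring ring atoms. C7-N5 and N3-C4, triple as drawn on the left, both stand in the ring on the right.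

The four atoms to watch along the path are C7 and N3, N8 and C4. Unless something else is named, barriers are counted from the complex of the two partners and given in electronic energy, in the gas phase, at B3LYP-D3(BJ)/def2-SVP. Bond orders are Wiberg bond orders in the IAO basis and charges are IAO charges. Where do these four atoms stand on the climb, and what is the energy there?

The point at 25% of the stretch of the path in which the bonds change has an electronic energy at B3LYP-D3(BJ)/def2-SVP in the gas phase of 7.9 kcal/mol above the complex of the two partners, with 2.25 Å for C7-N3 (bond order 0.19), 2.33 Å for N8-C4 (0.17).

The next matter is the saddle point between the two ends. Where does the transition state lie?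

The transition state lies at 32% of the stretch of the path in which the bonds change.

Does that place make the transition state early or late?

Early or late is judged here by the bond orders: on average the two forming bonds have come 18% of their way at the transition state (early under 40%, late over 60%), which makes it early; the place on the way, in per cent of the stretch, is a second measure.

How high is the transition state?

The calculation gives a barrier of 8.2 kcal/mol above the complex of the two partners, in electronic energy at B3LYP-D3(BJ)/def2-SVP in the gas phase. Beside it stands a barrier of 9.2 kcal/mol above the complex of the two partners, in electronic energy at ωB97M-V/def2-TZVP//B3LYP-D3(BJ)/def2-SVP in the gas phase.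

The path runs in one stage. Beyond the barrier, C7-N3 and N8-C4 are the bonds to look at again. What lengths and bond orders do they have on the descent, and what is the energy there?

The point at 74% of the stretch of the path in which the bonds change has an electronic energy at B3LYP-D3(BJ)/def2-SVP in the gas phase of 24.8 kcal/mol below the complex of the two partners, with 1.66 Å for C7-N3 (bond order 0.92), 1.72 Å for N8-C4 (0.83). The path goes on beyond the point at 74% of that stretch: the energy there is still 60.0 kcal/mol above the minimum at the product end of the path. The step has a -84.8 kcal/mol reaction energy between the minima at the two ends of the path, in electronic energy at B3LYP-D3(BJ)/def2-SVP in the gas phase.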